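`[cH:1]1[cH:3][n:4][n:11][cH:9][n:10]1.[CH2:8]=[CH2:6]>>[CH:1]1=[N:10][C@@H:9]2[N:11]=[N:4][C@H:3]1[CH2:8][CH2:6]2`

`[cH:1]1[cH:3][n:4][n:11][cH:9][n:10]1.CC(C)(C)[CH:6]=[CH2:8]>>CC(C)(C)[C@H:6]1[C@@H:9]2[N:11]=[N:4][C@@H:3]([CH:1]=[N:10]2)[CH2:8]1`

As drawn, from left to right, either reaction is a Diels-Alder reaction of an azine with an alkene or allene.

One group separates the two structures: the hydrogen member carries a hydrogen on C6, and the tert-butyl member carries a tert-butyl group on that same carbon. Both members share one azine, a six-membered ring of the carbons C1, C3 and C9 and the nitrogens N4, N11 and N10, with N4 and N11 as neighbours. The partner in the hydrogen member is ethene; the partner in the tert-butyl member is an alkene with a methylene end at C8 and the group at C6. In both reactions two bonds form, C3-C8 and C9-C6, and the alkene comes to bridge two opposite ring atoms. The changed group thus sits directly on an atom that forms a new bond. C8-C6 drops to a single bond. In the ring, N4-N11 rises to a double bond, and so does C1-N10, while C3-N4, N11-C9, C1-C3 and C9-N10 each drop to a single bond. C3 and C9 are the bridgeheads of each product, joined by three two-atom bridges: N4-N11, C1-N10 and C8-C6. In the tert-butyl member's product the group stands on C6, in the bridge that the alkene supplies.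

Each structure is the one optimised in the gas phase, and the solvent model is laid on it by a single point; every barrier below is an electronic energy at B3LYP-D3(BJ)/def2-SVP; which barrier is the lower is said only for gaps over 1.0 kcal/mol; either member's barrier starts from the separated molecules.

In the gas phase the barrier is 14.9 kcal/mol for the hydrogen member and 17.2 kcal/mol for the tert-butyl member: the two lie 2.3 kcal/mol apart, and the hydrogen member has the lower barrier.

For the hydrogen member the barrier in a conductor-like polarizable continuum model of toluene is 14.9 kcal/mol, for the tert-butyl member it is 17.4 kcal/mol; the hydrogen member's is the lower by 2.5 kcal/mol.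

From the gas phase to the conductor-like model of toluene the hydrogen member's barrier moves by 0.0 kcal/mol and the tert-butyl member's by +0.2 kcal/mol; the gap, the tert-butyl member's barrier less the hydrogen member's, goes from +2.3 kcal/mol to +2.5 kcal/mol: a move of 0.2 kcal/mol.

Among 406 counted pairs that 314 reactions of the class form, the median size of a barrier's move is 0.5 kcal/mol, that of a gap's move 0.3 kcal/mol; 0.7 kcal/mol or less holds for eight of ten gaps; the order that is called in the gas phase, in 254 pairs, stands in the conductor-like model of toluene in 222, is turned round in none and is too close to call in 32; this pair is among those counted.

Should a further pair of this class come up, take the gap in the gas phase as the estimate of the gap in the conductor-like model of toluene, usually to within 0.7 kcal/mol; a single barrier moves further, though by less than twice as much: 0.5 kcal/mol in the median against 0.3 kcal/mol; none of these numbers says how accurate the continuum model is.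

Worked on this pair: a move of 0.2 kcal/mol, within the 0.7 kcal/mol that eight of ten keep; the hydrogen member has the lower barrier in the gas phase and in the conductor-like model of toluene alike: the order holds.

How often such an estimate holds was counted on some computed cases of the class; for further cases it may hold less often.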